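The methoxymethyl member: `C[C:4]#[N+:5][O-:1].COC[C:6]#[CH:7]>>COC[c:6]1[c:4](C)[n:5][o:1][cH:7]1`

The dimethoxyboryl member: `C[C:4]#[N+:5][O-:1].COB(OC)[C:6]#[CH:7]>>COB(OC)[c:6]1[c:4](C)[n:5][o:1][cH:7]1`

Each of the two reactions drawn here, read from left to right, is a 1,3-dipolar cycloaddition of a nitrile oxide to an alkyne.

Same in both: the nitrile oxide, with a methyl group on C4, C4 triply bonded to N5, and N5 singly bonded to O1; formal plus on N5, formal minus on O1. Also the same: the alkyne unit, C6 triply bonded to C7, with a hydrogen on the terminal carbon C7. Two bonds form in each member: C4-C6 and O1-C7. No bond breaks as drawn; C4-N5 and C6-C7 start as triple bonds and end up as bonds of the new ring. The one thing changed is the group on C6. In the methoxymethyl member, C6 carries a methylene carbon, and that carbon carries an oxygen with a methyl group on it. In the dimethoxyboryl member, C6 carries a boron atom, and the boron carries two methoxy groups. Either way, the group stands directly on an atom that gains a bond. Each product has a ring of five atoms, in the order O1, N5, C4, C6, C7, closed by O1-C7. On that ring, C4 has the methyl group, C7 has the hydrogen, and C6 has the member's own group.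

Gaps of 1.0 kcal/mol or less are left uncalled; all barriers here are electronic energies from one level, B3LYP-D3(BJ)/def2-SVP; either member's barrier starts from the separated molecules; each structure is the one optimised in the gas phase, with the solvent model added by a single-point calculation.

In the gas phase one finds a barrier of 9.0 kcal/mol for the methoxymethyl member and of 8.3 kcal/mol for the dimethoxyboryl member; with 0.7 kcal/mol between the two, the barriers are too close to call.

The barriers in a conductor-like polarizable continuum model of acetonitrile are 12.4 kcal/mol for the methoxymethyl member and 10.8 kcal/mol for the dimethoxyboryl member, a gap of 1.6 kcal/mol with the dimethoxyboryl member as the lower.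

The methoxymethyl member's barrier moves by +3.4 kcal/mol from the gas phase to the conductor-like model of acetonitrile, the dimethoxyboryl member's by +2.5 kcal/mol; with its sign, as the dimethoxyboryl member's barrier less the methoxymethyl member's, the gap reads -0.7 kcal/mol and then -1.6 kcal/mol: a move of 0.9 kcal/mol.

Over 244 counted pairs, made of 171 reactions of this class, a barrier's move has a median size of 2.0 kcal/mol, a gap's move one of 0.4 kcal/mol, and eight of ten gaps move by no more than 0.9 kcal/mol; the order that is called in the gas phase, in 130 pairs, stands in the conductor-like model of acetonitrile in 107, is turned round in none and is too close to call in 23; this pair is one of those counted.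

When a further pair of the class is taken up, what the gap is in the gas phase serves as the estimate in the conductor-like model of acetonitrile, and eight of ten stay within 0.9 kcal/mol of that; a barrier by itself moves by 2.0 kcal/mol in the median, at least twice as far as a gap (0.4 kcal/mol); the 0.9 kcal/mol comes from the spread of the gaps' moves and says nothing of the error of the continuum model.

This pair's gap moves by 0.9 kcal/mol, within the allowance of 0.9 kcal/mol; and an order that cannot be called in the gas phase is called in the conductor-like model of acetonitrile: the lower barrier is the dimethoxyboryl member's.

How often such an estimate holds was counted on some computed cases of the class; for further cases it may hold less often.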